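The bonds to make and break, named by their atom labels, are read from this drawing: `CS[C:3](=[S:4])[O:9][C@@H:6](C(F)(F)F)[CH2:2]C=O>>CS[C:3]([SH:4])=[O:9].O=C/[CH:2]=[CH:6]\C(F)(F)F`. The step drawn here, read from left to right, is a Chugaev elimination. H2-S4 is the one bond to make, and H2-C2 and C6-O9 are the two to break. The reactant is a single molecule, `CS[C:3](=[S:4])[O:9][C@H:6]([CH2:2]C=O)C(F)(F)F`. C3 bears a methylthio group, a double bond to S4 and a single bond to O9. O9 is joined to C6, a stereocentre that also bears a trifluoromethyl group and one hydrogen. C6 is joined to C2, a methylene carbon that carries an aldehyde group, and H2 is one of the two hydrogens on C2. At the saddle point, H2, S4, C3, O9, C6 and C2 form a ring of six atoms. Two molecules come out. In `CS[C:3](=[O:9])[SH:4]`, O9-C3 rises to a double bond, C3-S4 drops to a single bond, and S4 now bears the former H2. In `O=C/[CH:2]=[CH:6]\C(F)(F)F`, C2-C6 rises to a double bond, with the aldehyde group on C2 and the trifluoromethyl group on C6. Geometries from B3LYP-D3(BJ)/def2-SVP; on them electronic energies in the gas phase, barriers from the reactant at its lowest located minimum. From M06-2X/def2-TZVP to ωB97M-V/def2-TZVP this step's barrier goes from 44.8 kcal/mol to 43.9 kcal/mol: by -0.9 kcal/mol. Computed alike, 224 steps of its class show a median move of -1.6 kcal/mol; eight of ten of those steps lie between -2.0 kcal/mol and -1.1 kcal/mol: this step lies over the upper end of that span. The ωB97M-V/def2-TZVP barrier of a next step computed alike is estimated from its M06-2X/def2-TZVP barrier by adding the class's median, and 0.5 kcal/mol is the allowance: no fewer than eight of ten counted steps lay within the allowance. Left as they are, this step's two barriers are 0.9 kcal/mol apart; counting the median in, the sum is 43.2 kcal/mol, the distance 0.7 kcal/mol: outside the allowance. This step is one of the 224 steps counted.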